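Two bonds have to be broken in `Fc1c(F)c(F)c(-c2cccc([C:1]3=[CH:4][C:2](=[O:3])[C:7](=[O:5])[O:8]3)c2)c(F)c1F>>Fc1c(F)c(F)c(-c2cccc([C:1]([CH:4]=[C:2]=[O:3])=[O:8])c2)c(F)c1F.[C-:7]#[O+:5]`: O8-C7 and C7-C2.

The step drawn here, read from left to right, is a loss of carbon monoxide from a furan-2,3-dione to an alpha-oxoketene.

What stands on the left? A single molecule with a five-membered ring of four carbons and one oxygen, holding two neighbouring carbonyl groups and one carbon-carbon double bond.

Where do the two breaking bonds lie in that ring? Both end at the carbonyl carbon C7, which carries O5. O8-C7 ties it to the ring oxygen, and C7-C2 ties it to the other carbonyl carbon. With both bonds gone, C7 and O5 stand apart from the remaining atoms.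

What stands on the right? Two molecules. One is carbon monoxide, made of C7 and O5 alone, with a formal negative charge on C7 and a formal positive charge on O5. C7-O5, a double bond in the ring, is drawn there as a triple bond. The other is the alpha-oxoketene, an open chain.

Which new bonds appear? No bond forms between atoms that were apart on the left. O8-C1 rises to a double bond, and O8 becomes the ketone oxygen on C1. C4-C1 drops to a single bond. C2-C4 rises to a double bond, and C2 becomes the central carbon of the ketene.

What sits at the reacting atoms? C4 bears one hydrogen. C1 bears a phenyl ring, and this ring carries a pentafluorophenyl group at the position meta to C1.

Both reaction energies are differences between the separate, relaxed molecules of the two sides, product side less reactant side; the level is B3LYP-D3(BJ)/def2-SVP in the gas phase, for geometries and harmonic frequencies too; the class is one in which one molecule becomes two; 298.15 K, every species an ideal gas at 1 atm.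

The electronic reaction energy of this step, 22.0 kcal/mol, becomes 5.8 kcal/mol in free energy: the correction amounts to -16.2 kcal/mol.

One molecule ends as two, so vibration has turned into free motion: the entropy term alone comes to -13.4 kcal/mol; the rest of the correction, -2.8 kcal/mol, is zero-point energy and thermal enthalpy.

For the 8,144 computed steps of whatever class in which one molecule becomes two, the largest with 24 non-hydrogen atoms, the median correction is -15.1 kcal/mol, four in five from -17.1 kcal/mol to -13.3 kcal/mol; so a step of no known class is estimated by its electronic reaction energy less 15.1 kcal/mol, with 2.0 kcal/mol as the margin. That margin comes from the steps counted, most of which lose a small molecule, and does not hold for every class: many steps that split a molecule take off about 18 kcal/mol.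

In this class by itself 350 steps are counted: a median correction of -15.7 kcal/mol, with four in five from -16.2 kcal/mol to -14.9 kcal/mol; this step's own correction lies at the lower end of that range.

The class's rule gives a further step's reaction energy in free energy as its electronic reaction energy less 15.7 kcal/mol, give or take 0.8 kcal/mol, that range's farthest reach from its median; a margin here is on the correction alone, not on the reaction energy's own accuracy.

Here the rule by the count of molecules yields 6.9 kcal/mol and the calculation 5.8 kcal/mol: a gap of 1.1 kcal/mol, inside that rule's margin of 2.0 kcal/mol.

With the class's median instead, 22.0 kcal/mol less 15.7 kcal/mol makes 6.3 kcal/mol, 0.5 kcal/mol away from the computed 5.8 kcal/mol, inside the class's margin of 0.8 kcal/mol; the nearer estimate is the class's. With the geometries unchanged, a better level, ωB97M-V/def2-TZVP, gives this step an electronic reaction energy of +13.8 kcal/mol. In free energy that makes -2.4 kcal/mol, which is downhill, not uphill.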